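`ClC(Cl)(Cl)[C:4](=[NH:6])[O:1][CH2:8]/[CH:5]=[CH:7]/c1ccccn1`

The ring in which the bonds change has six atoms, N6, C4, O1, C8, C5 and C7, and a synthetic chemist can trace it straight through the drawn reaction: `ClC(Cl)(Cl)[C:4](=[NH:6])[O:1][CH2:8]/[CH:5]=[CH:7]/c1ccccn1>>ClC(Cl)(Cl)[C:4]([NH:6][C@@H:7](c1ccccn1)[CH:5]=[CH2:8])=[O:1]`. The starting material is an allyl trichloroacetimidate. C4 carries a trichloromethyl group, a double bond to N6, which bears one hydrogen, and a single bond to O1. From O1 the chain runs to the methylene carbon C8, then to C5, which is double-bonded to C7. C7 bears one hydrogen and a pyridine ring, attached through the ring carbon next to the ring nitrogen. As drawn, C8 and the pyridine ring stand on opposite sides of the double bond between C5 and C7. In the one step drawn, N6-C7 forms and O1-C8 breaks. C4-O1 rises to a double bond and N6-C4 drops to a single bond. On the allyl side, C8-C5 rises to a double bond and C5-C7 drops to a single bond. The product is an amide whose new stereocentre, C7, carries N6, the pyridine ring, one hydrogen and C5, while C8 is now a methylene end. For this reaction's class there is a card (the numbers of one class's reactions, counted together), made from 39 reactions that we computed ourselves; as drawn, each is a [3,3]-sigmatropic rearrangement of an allylic imidate to an amide (the Overman type); they all start from an allyl trifluoroacetimidate with an (E) aryl or hetaryl group, or a (Z) aryl or hetaryl group on the far end carbon of the allyl part, or an allyl trichloroacetimidate with an (E) aryl or hetaryl group on the far end carbon of the allyl part; the card takes, of each reaction, the path that passes through a chair-shaped saddle point. Measured from the minimum at the reactant end of the path, every barrier here is an electronic energy at ωB97M-V/def2-TZVP//B3LYP-D3(BJ)/def2-SVP in the gas phase. The barriers on the card centre on a median of 32.5 kcal/mol and, for eight of ten, stay between 28.1 kcal/mol and 35.8 kcal/mol. Tried on its own members, each left out in turn, the median of the others misses the calculated barrier by 3.2 kcal/mol on the mean; 10% of these estimates lie within two kcal/mol. The other members' median gives this reaction 32.3 kcal/mol. This reaction's barrier from the calculation itself is 36.2 kcal/mol. This barrier lies over the upper end of the span in which eight of ten of the card's barriers lie. The estimate is 3.9 kcal/mol too low; this miss is larger than the card's mean error, 3.2 kcal/mol. At the saddle point, N6-C7: between 2.23 Å and 2.30 Å in eight of ten of the card's reactions, 2.26 Å by the card's estimate, 2.25 Å in the calculation; O1-C8: between 2.05 Å and 2.11 Å in eight of ten of the card's reactions, 2.07 Å by the card's estimate, 2.07 Å in the calculation.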